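Which bonds have to be made and which have to be broken, atom by atom, in `C[C:4](C)=[S+:2][O-:6].C[C:3]#[C:5]c1cccc(C#N)c1>>C[C:4]1(C)[S:2][O:6][C:3](C)=[C:5]1c1cccc(C#N)c1`?

The step drawn here, read from left to right, is a 1,3-dipolar cycloaddition of a sulfine (a thiocarbonyl oxide) to an alkyne.

What are the two molecules on the left? The sulfine is a chain of three atoms, C4, S2 and O6, with a double bond between C4 and S2, a formal positive charge on S2 and a formal negative charge on O6. C4 carries two methyl groups. The second molecule is an alkyne with the triple bond C5-C3. C3 carries a methyl group, and C5 carries a phenyl ring with a cyano group in the meta position.

Which bonds are new on the product side? Two bonds form. C4-C5 joins the sulfine carbon to the alkyne carbon that bears the phenyl ring, and O6-C3 joins the sulfine oxygen to the alkyne carbon that bears the methyl group.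

What is gone? The drawing has no bond that breaks outright. C4-S2 drops to a single bond, and the triple bond C5-C3 is drawn as a double bond on the product side.

What stands on the right? There is one neutral molecule, and the formal charges on S2 and O6 are gone from its drawing. It holds a ring of five atoms, in the order C4, S2, O6, C3, C5.

Everything here is at B3LYP-D3(BJ)/def2-SVP in the gas phase, the geometries and harmonic frequencies too; in this class two molecules become one; a reaction energy here is the product side's energy less the reactant side's, taken between the separate, relaxed molecules of the two sides; 298.15 K, every species an ideal gas at 1 atm.

This step has an electronic reaction energy of -56.0 kcal/mol; in free energy it stands at -37.1 kcal/mol: a correction of +18.9 kcal/mol.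

+16.0 kcal/mol is the entropy term by itself: two freely moving molecules have become one, which trades translation and rotation for vibration; zero-point energy and thermal enthalpy make up the other +2.9 kcal/mol of the correction.

Leaving the class aside and counting all 22,021 computed steps in which two molecules become one, none larger than 28 non-hydrogen atoms, the median of the corrections is +18.1 kcal/mol and four in five fall between +16.1 kcal/mol and +19.7 kcal/mol; for a step whose class is not counted, that gives: electronic reaction energy plus 18.1 kcal/mol, margin 2.0 kcal/mol. That margin comes from the classes counted, most of them cycloadditions, and does not hold for every class: many steps that join two molecules add only about 15 kcal/mol.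

Within the class, over 679 counted steps, the correction has its median at +17.8 kcal/mol; +16.3 kcal/mol to +19.2 kcal/mol holds four of five; this step's own correction lies inside that range.

The reaction energy in free energy of a further step of this class is estimated by its electronic reaction energy plus 17.8 kcal/mol, the margin being 1.5 kcal/mol, that range's farthest reach from its median; neither margin says how accurate a reaction energy is at this level: each measures the spread of the correction.

Here the rule by the count of molecules yields -37.9 kcal/mol and the calculation -37.1 kcal/mol: a gap of 0.8 kcal/mol, inside that rule's margin of 2.0 kcal/mol.

The class's rule on this step: -56.0 kcal/mol plus 17.8 kcal/mol gives -38.2 kcal/mol, 1.1 kcal/mol from the computed -37.1 kcal/mol, inside the class's margin of 1.5 kcal/mol; here the coarser rule comes nearer. The def2-SVP basis is too small for the bonds of oxidised sulfur. B3LYP-D3(BJ)/def2-SVP puts this step's electronic reaction energy too low: on the same geometries ωB97M-V/def2-TZVP gives -47.0 kcal/mol.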